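When the nitrile oxide `[O-:5][N+:1]#[C:8]c1ccccc1F` meets the alkene `[CH2:2]=[C:7](C)F`, to which of the two alkene carbons does its oxygen end up bonded?

Start with what the drawings settle. The nitrile oxide offers two ends to a partner: its carbon C8, which carries the fluorinated benzene ring, and its oxygen O5, with N1 between them. The alkene offers C7, which bears the fluorine and the methyl group, and C2, a methylene end. The drawings permit two pairings of these ends, so there are two possible products, and each pairing closes a ring of five atoms.

On the substituted carbon at carbon path, C8-C7 forms and O5-C2 forms, as in `Fc1ccccc1[C:8]#[N+:1][O-:5].C[C:7](F)=[CH2:2]>>C[C@@:7]1(F)[C:8](c2ccccc2F)=[N:1][O:5][CH2:2]1`, giving `C[C@:7]1(F)[CH2:2][O:5][N:1]=[C:8]1c1ccccc1F`. On the substituted carbon at oxygen path, C8-C2 forms and O5-C7 forms, as in `Fc1ccccc1[C:8]#[N+:1][O-:5].C[C:7](F)=[CH2:2]>>C[C@@:7]1(F)[O:5][N:1]=[C:8](c2ccccc2F)[CH2:2]1`, giving `C[C@]1(F)CC(c2ccccc2F)=NO1`. On either path the carbon-carbon double bond of the alkene drops to a single bond, and the C8-N1 triple bond of the nitrile oxide drops to a double bond.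

The drawings stop there, and a sceptic has to ask for what they cannot show. How far have the new bonds come at each transition state? How is charge spread over the reacting atoms at that point? How high does each transition state stand above the shared starting point? Each of these needs a number from the calculation.

Two terms need fixing for the answers: the charges are IAO charges and the bond orders are of Wiberg's kind, in the IAO basis, at B3LYP-D3(BJ)/def2-SVP.

Take the substituted carbon at carbon path. Its transition state holds the reacting atoms in a ring of five atoms: C8, N1, O5, C2 and C7. How much of the new bonding exists at this point? On average the two forming bonds stand at 31% of their change in bond order at the transition state of the substituted carbon at carbon path. And what has happened at the alkene? For its two carbons, the optimised structure shows 0.27 e on C7 and -0.29 e on C2.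

Now the same questions for the other pairing. Here too the reacting atoms form a ring of five atoms at the transition state, this time with C8 joined through C2 to C7, and C7 through O5 and N1 back to C8. How much of the new bonding exists here? On average the two forming bonds stand at 24% of their change in bond order at the transition state of the substituted carbon at oxygen path. For the same two alkene carbons, the calculation has 0.34 e on C7 and -0.37 e on C2.

What is still missing is the height of each transition state, and that needs an energy scale. For everything that now comes, the level is ωB97M-V/def2-TZVP//B3LYP-D3(BJ)/def2-SVP in the gas phase and the energies are given in electronic energy, unless something else is named; a barrier is counted from the separated molecules. Both paths start from the same two separated molecules, and from the substituted carbon at carbon path to the substituted carbon at oxygen path the barrier in electronic energy above the separated molecules at ωB97M-V/def2-TZVP//B3LYP-D3(BJ)/def2-SVP in the gas phase goes down by 3.7 kcal/mol, from 18.7 kcal/mol to 15.0 kcal/mol. On those barriers, the substituted carbon at oxygen path is favoured over the substituted carbon at carbon path, of the paths computed.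

What then sets the two transition states apart? Start with their place along the path: the transition state is early in both paths. How evenly are the two new bonds made on each path? The synchronicity at the transition state of the substituted carbon at oxygen path, 0.77, is smaller than that at the transition state of the substituted carbon at carbon path, 0.93. What about the two ends of the nitrile oxide? At the oxygen, the charge on O5 at the transition state of the substituted carbon at carbon path, -0.29 e, is more positive than that at the transition state of the substituted carbon at oxygen path, -0.32 e. At the carbon, the charge on C8 at the transition state of the substituted carbon at carbon path, 0.01 e, and that at the transition state of the substituted carbon at oxygen path, 0.03 e, are about the same.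

A careful reader will also ask about the far end of each path, the two relaxed rings: the reaction energy in electronic energy between the separate, relaxed molecules of the two sides at ωB97M-V/def2-TZVP//B3LYP-D3(BJ)/def2-SVP in the gas phase on the substituted carbon at carbon path, -45.4 kcal/mol, is higher than that on the substituted carbon at oxygen path, -58.3 kcal/mol.

One check remains: what do the barriers look like at the level of the geometries? The barrier in electronic energy above the separated molecules at B3LYP-D3(BJ)/def2-SVP in the gas phase on the substituted carbon at oxygen path, 10.2 kcal/mol, is lower than that on the substituted carbon at carbon path, 13.7 kcal/mol.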